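`FC(F)(F)/[C:3]([CH:9]=[CH2:4])=[CH:5]/[CH:6]=[CH:11]\[CH3:10]>>FC(F)(F)[C:3](=[CH:9]/[CH3:4])/[CH:5]=[CH:6]\[CH:11]=[CH2:10]`

`C/[C:3]([CH:9]=[CH2:4])=[CH:5]/[CH:6]=[CH:11]\[CH3:10]>>C[C:3](=[CH:9]/[CH3:4])/[CH:5]=[CH:6]\[CH:11]=[CH2:10]`

Read from left to right, both reactions drawn here are of one class: each is a [1,7]-sigmatropic hydrogen shift.

In the trifluoromethyl member and the methyl member alike, the molecule is an open-chain triene of seven carbons, running C4, C9, C3, C5, C6, C11, C10. C4 is a methylene end, and C10 is a methyl end that carries the hydrogen H10. In the same step in both, the H10-C4 bond forms and the H10-C10 bond breaks, so H10 passes from one end of the chain to the other. The double bonds shift along the chain with it: C10-C11 rises to a double bond, C11-C6 drops to a single bond, C6-C5 rises to a double bond, C5-C3 drops to a single bond, C3-C9 rises to a double bond and C9-C4 drops to a single bond. The one change between the members is the group on C3: three fluorines on its carbon in the trifluoromethyl member, three hydrogens in the methyl member. C3 is an inner atom of the chain. It neither gains nor loses a bond to H10; C9 stands between it and C4, and C5, C6 and C11 stand between it and C10. Each product is again a triene of seven carbons, now with a methyl end at C4 and a methylene end at C10, and the group still on C3.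

Every barrier below is an electronic energy in the gas phase; two barriers that lie 1.0 kcal/mol or less apart count as too close to call; for either member a barrier is the height above the reactant at its lowest located minimum; the geometries come from B3LYP-D3(BJ)/def2-SVP for both levels.

For the trifluoromethyl member the barrier at M06-2X/def2-TZVP is 26.4 kcal/mol, for the methyl member it is 28.9 kcal/mol: the two lie 2.5 kcal/mol apart, and the trifluoromethyl member has the lower barrier.

At ωB97M-V/def2-TZVP the barrier is 27.8 kcal/mol for the trifluoromethyl member and 30.2 kcal/mol for the methyl member: the two lie 2.4 kcal/mol apart, and the trifluoromethyl member has the lower barrier.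

Going from M06-2X/def2-TZVP to ωB97M-V/def2-TZVP, the barrier of the trifluoromethyl member moves by +1.4 kcal/mol, that of the methyl member by +1.3 kcal/mol; the methyl member's barrier less the trifluoromethyl member's makes a gap of +2.5 kcal/mol before the change and of +2.4 kcal/mol after, a move of 0.1 kcal/mol.

Across 165 counted pairs of 68 reactions in this class, barriers move by 1.4 kcal/mol in the median, gaps by 0.2 kcal/mol, each taken without its sign; in eight of ten pairs the gap moves by 0.4 kcal/mol at most; the order that is called at M06-2X/def2-TZVP, in 98 pairs, stands at ωB97M-V/def2-TZVP in 88, is turned round in none and is too close to call in 10; the class's count takes in this pair too.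

When a further pair of the class is taken up, the gap at ωB97M-V/def2-TZVP is usually found within 0.4 kcal/mol of the gap at M06-2X/def2-TZVP; a barrier by itself moves by 1.4 kcal/mol in the median, at least twice as far as a gap (0.2 kcal/mol); these numbers are on the change of level alone, not on how true either level is.

The gap of this pair moves by 0.1 kcal/mol, which lies within the 0.4 kcal/mol that covers eight cases of ten; the trifluoromethyl member has the lower barrier at M06-2X/def2-TZVP and at ωB97M-V/def2-TZVP alike: the order holds.

How often such an estimate holds was counted on some computed cases of the class; for further cases it may hold less often.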